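Notes to self on one step. Bonds to make and break in `C/[CH:2]=[C:7](\Cl)C(=[OH+])[CH:8]=[CH2:9]>>C[C@H:2]1[CH2:9][CH+:8]C(O)=[C:7]1Cl`: C9-C2 forms, and no bond is drawn as breaking. C9-C8 drops to a single bond. C7-C2 drops to a single bond as well, and so does the carbon-oxygen double bond.

Reading the left side: C2 carries the methyl group and one hydrogen, C7 carries the chlorine, and C7 is joined to the carbon that holds the protonated oxygen. That same carbon is joined to C8, and C8 is double-bonded to C9, a methylene end. So the chain runs C2, C7, the oxygen-bearing carbon, C8, C9, and its two ends are C2 and C9. Joining those two closes a ring.

The drawn product has a five-membered ring. C2 now has four neighbours: the methyl group, one hydrogen, C7 and C9. It is a stereocentre as drawn. C9 is a methylene inside the ring, and C7 keeps the chlorine. C7 has a double bond to the carbon bearing the hydroxyl group. The positive charge, on oxygen at the left, sits on C8 at the right, and C8 has one hydrogen.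

As drawn, from left to right, this step is a Nazarov cyclisation.

Conventions for these notes: what follows is electronic energy at B3LYP-D3(BJ)/def2-SVP in the gas phase wherever nothing else is named, with each barrier counted from the minimum at the reactant end of the path. Likewise, bond orders are Wiberg bond orders in the IAO basis.

How long is C9-C2 at the opening point of the stretch? 1% into the stretch of the path in which the bonds change, the electronic energy at B3LYP-D3(BJ)/def2-SVP in the gas phase stands at 6.0 kcal/mol above the minimum at the reactant end of the path; C9-C2 is 2.70 Å long (bond order 0.09).

Where does the transition state lie? The transition state lies at 50% of the stretch of the path in which the bonds change. And how high does it stand? The climb comes out as a barrier in electronic energy above the minimum at the reactant end of the path at B3LYP-D3(BJ)/def2-SVP in the gas phase that comes to 14.7 kcal/mol. Beside it, the second level gives a barrier in electronic energy above the minimum at the reactant end of the path at ωB97M-V/def2-TZVP//B3LYP-D3(BJ)/def2-SVP in the gas phase that comes to 14.9 kcal/mol.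

How far has the bond change come at that saddle point? Judged by how far the bond change has come at the transition state, 38% (under 40% early, over 60% late), the transition state is early; the per cent of the stretch says where it lies on the way, which is another measure. The path has a single stage.

At what point of the stretch is C9-C2 in the middle of its change? C9-C2 reaches half of its change at 57% of the stretch of the path in which the bonds change.

Back to the atoms C9 and C2. 75% into the stretch of the path in which the bonds change, the electronic energy at B3LYP-D3(BJ)/def2-SVP in the gas phase stands at 6.9 kcal/mol above the minimum at the reactant end of the path; C9-C2 is 1.81 Å long (bond order 0.76).

The point at 75% of that stretch is not the path's end: its energy stands 15.4 kcal/mol above the minimum at the product end of the path. The step as a whole has a -8.5 kcal/mol reaction energy in electronic energy between the minima at the two ends of the path at B3LYP-D3(BJ)/def2-SVP in the gas phase.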